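The isobutyl member: `CC(C)C[C:3]1=[C:7](C)[CH2:6][S@@:8](=O)[O:4][CH2:9]1>>CC(C)C[C:3]([C:7](C)=[CH2:6])=[CH2:9].O=[S:8]=[O:4]`

The methoxycarbonyl member: `COC(=O)[C:3]1=[C:7](C)[CH2:6][S@:8](=O)[O:4][CH2:9]1>>COC(=O)[C:3]([C:7](C)=[CH2:6])=[CH2:9].O=[S:8]=[O:4]`

One class holds both reactions shown: taken from left to right as drawn, either one is a retro-hetero-Diels-Alder loss of sulfur dioxide from a sultine to a diene.

Same in both: one six-membered ring on the left-hand side, built from C3, C7, C6, S8, O4 and C9, and two molecules on the right-hand side, an open-chain diene and sulfur dioxide. S8 and O4 belong to the sulfur dioxide, along with the oxygen S8 already carries; C6, C7, C3 and C9 form the four-carbon backbone of the diene. Bonds gone, for both members: C6-S8 breaks and C9-O4 breaks. Bonds the right-hand side has and the left-hand side lacks: C6-C7 rises to a double bond, C3-C9 rises to a double bond, O4-S8 rises to a double bond. C7-C3, the ring double bond on the left, drops to a single bond. The one change between the reactions is the group on C3: the isobutyl member has an isobutyl group there, the methoxycarbonyl member a methoxycarbonyl group. On the left-hand side, that group sits on a ring carbon whose own bonds change, next to C9, which loses O4. On the right-hand side, it sits on an inner carbon of the diene, bonded to C7 and to the methylene end C9.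

Structures are not part of the comparison: reactants and products are those optimised at B3LYP-D3(BJ)/def2-SVP for both levels; right-hand side less left-hand side, taken between the separate, relaxed molecules of the two sides: that is either member's reaction energy; reaction energies are ranked with their signs, the more negative being the lower, and not ranked at 1.0 kcal/mol or less apart; gas phase and electronic energy are common to the four reaction energies.

For the reaction energy at B3LYP-D3(BJ)/def2-SVP the calculation returns 18.2 kcal/mol for the isobutyl member and 16.9 kcal/mol for the methoxycarbonyl member: a difference of 1.3 kcal/mol, and the methoxycarbonyl member lies lower.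

The isobutyl member has a reaction energy of 10.9 kcal/mol at ωB97M-V/def2-TZVP, the methoxycarbonyl member one of 10.6 kcal/mol: too close to call, the difference being 0.3 kcal/mol.

The methoxycarbonyl member's reaction energy less the isobutyl member's equals the energy of an exchange on paper, in which the methoxycarbonyl member's reaction runs forwards and the isobutyl member's backwards.

As the level changes, the isobutyl member's reaction energy shifts by -7.3 kcal/mol, the methoxycarbonyl member's by -6.3 kcal/mol: the difference goes from -1.3 kcal/mol to -0.3 kcal/mol, a change of 1.0 kcal/mol.

In this class, where 306 pairs of 266 reactions are counted, by size, reaction energies shift by 5.8 kcal/mol in the median and differences change by 0.4 kcal/mol; eight in ten differences change by no more than 1.4 kcal/mol; ranking is possible at B3LYP-D3(BJ)/def2-SVP for 159 pairs: at ωB97M-V/def2-TZVP the ranking comes out the same in 123, opposite in none, too close to call in 36; the pairs counted for the class include this pair.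

For a pair of the class that was not counted, the difference at B3LYP-D3(BJ)/def2-SVP is kept as the estimate at ωB97M-V/def2-TZVP, with 1.4 kcal/mol either way covering eight cases out of ten; in 123 of the 159 ranked pairs the lower member stays the same; single reaction energies are shifted at least twice as much, 5.8 kcal/mol against 0.4 kcal/mol in the median; whether either level is right in itself, these counts do not say.

This pair's own difference changes by 1.0 kcal/mol between the two settings, within the rule's 1.4 kcal/mol; and a ranking is possible at B3LYP-D3(BJ)/def2-SVP (the methoxycarbonyl member lower) but not at ωB97M-V/def2-TZVP.

How often such an estimate holds was counted on some computed cases of the class; for further cases it may hold less often.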